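Let us read the groups off the drawing, starting with the methoxycarbonyloxy member: `C=C[N:4]=[N+:2]=[N-:5].COC(=O)OC[C:6]#[CH:3]>>C=C[n:4]1[n:2][n:5][c:6](COC(=O)OC)[cH:3]1`. The azide `C=C[N:4]=[N+:2]=[N-:5]` has its vinyl group on N4, N5 is its terminal nitrogen, and N2 stands between them. The alkyne `[CH:3]#[C:6]COC(=O)OC` carries a hydrogen on C3 and the side chain on C6. Two bonds form, N4-C3 and N5-C6. The product `C=Cn1cc(COC(=O)OC)nn1` has a five-membered ring with three nitrogens in it.

Now we write the second member beside it: `C=C[N:4]=[N+:2]=[N-:5].CC(=O)OCC[C:6]#[CH:3]>>C=C[n:4]1[n:2][n:5][c:6](CCOC(C)=O)[cH:3]1`. The azide stays as it was, and the alkyne is `[CH:3]#[C:6]CCOC(C)=O`. In both members a methylene stands on C6, right next to a reacting atom. The change lies beyond that methylene. In the methoxycarbonyloxy member the carbonate oxygen is bound to it, and in the acetoxymethyl member a second methylene comes between it and the ester oxygen.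

The forecaster reasoned that the ester of the acetoxymethyl member would have almost no electronic influence on the triple bond. The forecaster expected the carbonate oxygen to withdraw electron density through its single bond to the propargylic carbon. The forecaster argued that this should make the triple bond a slightly better acceptor toward N5. It thought the intervening methylene would weaken the effect. The forecaster concluded that the methoxycarbonyloxy member would have the lower barrier and that the gap would lie just outside the margin it would call the same.

Unless something else is named, barriers are counted from the separated molecules and given in electronic energy, in the gas phase, at ωB97M-V/def2-TZVP//B3LYP-D3(BJ)/def2-SVP. On the ordering of the two members, the blind forecast that the methoxycarbonyloxy member would have the lower barrier holds: the barrier in electronic energy above the separated molecules at ωB97M-V/def2-TZVP//B3LYP-D3(BJ)/def2-SVP in the gas phase for the methoxycarbonyloxy member, 18.7 kcal/mol, is lower than that for the acetoxymethyl member, 20.6 kcal/mol. In the calculation, the barrier in electronic energy above the separated molecules at ωB97M-V/def2-TZVP//B3LYP-D3(BJ)/def2-SVP in the gas phase of the methoxycarbonyloxy member lies 1.9 kcal/mol below that of the acetoxymethyl member. The blind forecast of 1.2 kcal/mol for the gap by which the methoxycarbonyloxy member would lie below the other, both barriers taken in electronic energy above the separated molecules at ωB97M-V/def2-TZVP//B3LYP-D3(BJ)/def2-SVP in the gas phase, came out 0.7 kcal/mol too small, which counts as a hit.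

We turn to the two transition states and take them apart on the board. The bond orders are of Wiberg's kind, in the IAO basis and the charges are IAO charges, at B3LYP-D3(BJ)/def2-SVP. The transition state is early in both members.

The side chain stands on C6. The next bond to ask about is N5-C6, and we keep N4-C3 beside it. We begin with the carbonate chain: N4-C3 at the transition state of the methoxycarbonyloxy member, 2.19 Å, and N5-C6, 2.18 Å, are about the same. At the transition state of the methoxycarbonyloxy member, N4-C3 and N5-C6 are about equally far along. Over on the other side of the board, N4-C3 at the transition state of the acetoxymethyl member, 2.19 Å, and N5-C6, 2.16 Å, are about the same, and at the transition state of the acetoxymethyl member, N5-C6 and N4-C3 are about equally far along. Setting the two structures side by side, the two members are about the same in the N4-C3 distance, the N5-C6 distance, the charge on N4, the charge on N5 and the charge on C6, all at the transition state.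

We look next at the hydrogen-bearing end of the triple bond, where the calculation shows a charge of -0.17 e on C3 at the transition state of the methoxycarbonyloxy member and a charge of -0.19 e on C3 at the transition state of the acetoxymethyl member.

Where does the step end? The reaction energy in electronic energy between the separate, relaxed molecules of the two sides at ωB97M-V/def2-TZVP//B3LYP-D3(BJ)/def2-SVP in the gas phase for the acetoxymethyl member, -72.9 kcal/mol, is higher than that for the methoxycarbonyloxy member, -75.9 kcal/mol.

How far does the effect on the barrier hang on the level? Finally, the barrier in electronic energy above the separated molecules at B3LYP-D3(BJ)/def2-SVP in the gas phase for the methoxycarbonyloxy member, 12.5 kcal/mol, is lower than that for the acetoxymethyl member, 14.2 kcal/mol.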